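In the step `C[C@:9]12NC[N@H+:8]1[CH-:5]2>>C[C:9]1=[CH:5][NH:8]CN1`, a methyl group sits on C9, whose other three bonds run to N8, to C5 and to a further nitrogen that bears one hydrogen. A class here gathers steps in which the same bonds change; in this step a carbon-nitrogen bond breaks and a carbon-carbon single bond becomes a double bond; its fellow members are steps that start from one molecule, from a public data set, recomputed here. The class takes in which changing bonds share an atom and leaves out all else in a structure; in size the members go up to 10 non-hydrogen atoms. N8 bears one hydrogen and a formal positive charge, and its three bonds to carbon run to C9, to C5 and to a methylene group. C5 bears one hydrogen and a formal negative charge, and it stands between N8 and C9. The two formal charges lie on directly bonded atoms, and the molecule as a whole is neutral. The methylene group links N8 to the further nitrogen. The reactant has two rings that share one bond: a three-membered ring of two carbons and one nitrogen, and a four-membered ring of two carbons and two nitrogens. That shared bond is N8-C9, and it breaks. C9-C5 rises to a double bond. The product has a single five-membered ring of three carbons and two nitrogens. In it, N8 is a neutral nitrogen with one hydrogen, and C5 is a neutral carbon with one hydrogen and the double bond to C9. On geometries from B3LYP-D3(BJ)/def2-SVP throughout: electronic energies in the gas phase, with barriers from the minimum at the reactant end of the path. At M06-2X/def2-TZVP this step's barrier is 7.4 kcal/mol, at ωB97M-V/def2-TZVP 6.6 kcal/mol: a move by -0.8 kcal/mol. In its class, 87 steps computed alike, the same change comes to -0.9 kcal/mol in the median and to between -1.5 kcal/mol and -0.3 kcal/mol in eight of ten: this step lies inside that span. Take the barrier at M06-2X/def2-TZVP of a next step computed alike and add the median of its class; the barrier at ωB97M-V/def2-TZVP should lie within 0.6 kcal/mol of that: eight of ten or more of the counted steps lay inside. Left as it stands, this step's 7.4 kcal/mol at M06-2X/def2-TZVP lies 0.8 kcal/mol from its barrier at ωB97M-V/def2-TZVP; adding the median gives 6.5 kcal/mol and leaves 0.1 kcal/mol: within the allowance. This step is itself among the 87 steps counted.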